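Notes to self on a carbon shift, forecast against calculation. What the forecaster could see: the two structures, `[H]/N=[C:1](/C)[CH2:8]/[C:4](O)=[CH:2]\C` going to `[H]/N=C(/C)[C@H](C)C(=C)O`, the list of bonds that change, and the method. What it could not see: any energy, any length, any bond order.

Reading the drawing myself. C1 is the imine carbon and carries a methyl group. In the reactant it is bonded to the methylene carbon C8, which is joined to C4, the carbon with the hydroxyl group. C4 is double-bonded to C2, and C2 carries a methyl group. In the step C8-C1 breaks and C1-C2 forms. C4-C2 drops to a single bond and C8-C4 rises to a double bond. The reacting atoms C1, C8, C4 and C2 make a ring of four atoms at the transition state.

Now the forecast. The forecaster reasoned that a thermal shift of this kind should be costly, because the migrating carbon would have to keep two long partial bonds going at once in a poorly matched orbital arrangement. It thought that the hydroxyl group on C4 would push electrons in and that the imine on C1 would pull them, which should take something off the cost. The forecaster judged that this relief would be partial and set its barrier on that reasoning. The forecaster argued that the two ends should lie close in energy, since the changes in substitution at the enol and next to the imine carbon would roughly cancel. From that it concluded that the transition state should be central, with both partial bonds long. It expected the forming bond to be somewhat the longer one, since C2 bears the methyl group.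

On to the computed geometry. The breaking bond starts from a C8-C1 distance of 1.53 Å at the reactant end of the path, and the saddle point shows a C8-C1 distance of 2.17 Å at the transition state. The forecast of 2.08 Å for C8-C1 came out 0.09 Å too short, which counts as a hit. For the new bond the optimised structure has a C1-C2 distance of 2.24 Å, on the way to a C1-C2 distance of 1.54 Å at the product end of the path. As to that distance, the blind forecast of 2.15 Å for C1-C2 at the transition state came out 0.09 Å too short, which counts as a hit.

Next question: how far along are the bonds? A convention to fix beforehand: by bond order is meant the Wiberg bond order in the IAO basis, by charge the IAO charge, at B3LYP-D3(BJ)/def2-SVP. In the calculation C8-C1 stands at 69% of its change in bond order at the transition state, while C1-C2 stands at 28% of its change in bond order. Over both, the two forming and breaking bonds have made 48% of their change in bond order on average. On where the saddle point sits: the blind forecast that the transition state would be central holds: this is a central transition state.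

Finally the height. Convention for energies: the level is ωB97M-V/def2-TZVP//B3LYP-D3(BJ)/def2-SVP in the gas phase and the energies are given in electronic energy, unless something else is named; a barrier is counted from the minimum at the reactant end of the path. The two minima are separated by a reaction energy in electronic energy between the minima at the two ends of the path at ωB97M-V/def2-TZVP//B3LYP-D3(BJ)/def2-SVP in the gas phase that comes to -1.1 kcal/mol. The climb to the four-atom ring comes out as a barrier in electronic energy above the minimum at the reactant end of the path at ωB97M-V/def2-TZVP//B3LYP-D3(BJ)/def2-SVP in the gas phase that comes to 76.2 kcal/mol. The blind forecast of 42.0 kcal/mol for the barrier in electronic energy above the minimum at the reactant end of the path at ωB97M-V/def2-TZVP//B3LYP-D3(BJ)/def2-SVP in the gas phase came out 34.2 kcal/mol too low.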